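`FC(F)C[C:9](CC(F)F)=[O+:4][O-:5].[NH3:8]`

Two difluoroethyl groups sit on C9 of the carbonyl oxide `FC(F)C[C:9](CC(F)F)=[O+:4][O-:5]`, each bound through a methylene carbon that carries a difluoromethyl end. C9 is double-bonded to O4, which bears a formal positive charge and is singly bonded to O5, which bears a formal negative charge. The other reactant is ammonia, `[NH3:8]`, in which N8 holds H8 and two further hydrogens. The single molecule on the product side is `FC(F)C[C:9](CC(F)F)([O:4][OH:5])[NH2:8]`.

The step drawn here, read from left to right, is an addition of an N-H bond across a carbonyl oxide.

On the product side, C9-N8 is a new bond that joins the ammonia nitrogen to the carbonyl carbon. O5-H8 is also a new bond, and it places the hydrogen on the terminal oxygen. N8-H8 is lost, which leaves N8 as an amino group with two hydrogens. C9-O4 drops to a single bond. The nitrogen and the transferred hydrogen therefore end up at opposite ends of the carbon-oxygen-oxygen unit, with N8 on C9 and the former H8 on O5. O4 and O5 carry no formal charge in the product, and the chain from C9 through O4 and O5 to H8 is a hydroperoxy group. With two identical difluoroethyl groups on it, C9 is no stereocentre in the product.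

Throughout this class two molecules become one; the two reaction energies told here are taken between the separate, relaxed molecules of the two sides, as the product side's energy less the reactant side's; energies, geometries and harmonic frequencies alike come from B3LYP-D3(BJ)/def2-SVP, gas phase; ideal gases, 1 atm for each species, 298.15 K: so the free energies are defined; the entropy term is the step's change of entropy times minus the temperature, and entropy that is lost gives that term a plus sign. For this step the calculation gives a reaction energy of -47.3 kcal/mol in electronic energy and of -31.8 kcal/mol in free energy: its correction is +15.5 kcal/mol. The entropy term, taken alone, is +12.4 kcal/mol: joining two molecules into one turns translation and rotation into vibration; beside the entropy term stands +3.1 kcal/mol of zero-point energy and thermal enthalpy. Over all 30,148 computed steps in which two molecules become one, whatever their class, none larger than 28 non-hydrogen atoms, +18.1 kcal/mol is the median correction, and from +16.0 kcal/mol to +19.8 kcal/mol lie four in five; without a class to go by, the rule by the count of molecules gives the estimate: the electronic reaction energy plus 18.1 kcal/mol, with a margin of 2.1 kcal/mol. The margin is too narrow for some kinds of joining, though, whose correction is only about 15 kcal/mol. Counting this class alone, 41 steps give a median correction of +15.8 kcal/mol, four in five between +13.9 kcal/mol and +17.2 kcal/mol; the step told here stands inside that range. Knowing the class sharpens the estimate: add 15.8 kcal/mol to the electronic reaction energy of a further step to reach the one in free energy, margin 1.9 kcal/mol, that range's farthest reach from its median, which covers at least four in five of the counted steps; neither margin says how accurate a reaction energy is at this level: each measures the spread of the correction. On this step the rule by the count of molecules gives -29.2 kcal/mol against -31.8 kcal/mol computed: 2.6 kcal/mol apart, outside the count's margin of 2.1 kcal/mol. By the class's median, -47.3 kcal/mol plus 15.8 kcal/mol, the estimate for this step is -31.5 kcal/mol: a gap of 0.3 kcal/mol to the computed -31.8 kcal/mol, inside the class's margin of 1.9 kcal/mol; the nearer estimate is the class's.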